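`C[Si:6](C)(C)[C@H:4]1[CH:3]=[CH:1][CH:7]=[C:2]1[N+](=O)[O-]>>C[Si:6](C)(C)[C@@H:3]1[CH:4]=[C:2]([N+](=O)[O-])[CH:7]=[CH:1]1`

`C[Si:6](C)(C)[C@H:4]1[CH:3]=[CH:1][CH:7]=[C:2]1c1ccco1>>C[Si:6](C)(C)[C@@H:3]1[CH:4]=[C:2](c2ccco2)[CH:7]=[CH:1]1`

The two reactions drawn here belong to one class: read from left to right, each is a [1,5]-sigmatropic shift of a silyl group around a cyclopentadiene ring.

One group differs between the two structures: the nitro member has a nitro group on C2, and the 2-furyl member has a 2-furyl group there. Everything else is drawn alike. Each reactant is a cyclopentadiene, a five-membered carbon ring with two carbon-carbon double bonds and a trimethylsilyl group on its one saturated ring carbon. Keep the labels straight: that saturated carbon is C4, and the ring runs C4, C3, C1, C7, C2 and back to C4. Silicon is Si6. For both members, Si6-C4 breaks and Si6-C3 forms, so the silyl group passes to the neighbouring ring carbon. In the ring, C3-C1 drops to a single bond, C1-C7 rises to a double bond, C7-C2 drops to a single bond, and C4-C2 rises to a double bond. The varied group stands on C2 in reactant and product. C2 is bonded directly to C4, the carbon that gives up the silyl group, and lies two bonds from C3. Each product is again a cyclopentadiene, with silicon on C3 as its saturated ring carbon.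

Which barrier is the lower is said only for gaps over 1.0 kcal/mol; all barriers here are electronic energies from one level, B3LYP-D3(BJ)/def2-SVP; both media use one set of geometries, optimised in the gas phase; the zero of both barriers is the reactant at its lowest located minimum.

The nitro member's barrier stands at 13.6 kcal/mol and the 2-furyl member's at 15.4 kcal/mol in the gas phase; the gap is 1.8 kcal/mol, and the lower barrier is the nitro member's.

In a conductor-like polarizable continuum model of acetonitrile the barrier is 11.9 kcal/mol for the nitro member and 14.8 kcal/mol for the 2-furyl member, a gap of 2.9 kcal/mol with the nitro member as the lower.

Between the gas phase and the conductor-like model of acetonitrile the two barriers move by -1.7 kcal/mol (the nitro member) and -0.6 kcal/mol (the 2-furyl member); the gap, the 2-furyl member's barrier less the nitro member's, goes from +1.8 kcal/mol to +2.9 kcal/mol: a move of 1.1 kcal/mol.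

With 132 pairs of 107 reactions of this class counted, barriers move by 0.1 kcal/mol in the median, gaps by 0.2 kcal/mol, each taken without its sign; in eight of ten pairs the gap moves by 0.5 kcal/mol at most; counted over the 98 pairs whose gap is called in the gas phase: the same order in the conductor-like model of acetonitrile in 95, the other order in none, too close to call in 3; the count takes in this pair too.

If a further pair of this class is in question, the gap in the conductor-like model of acetonitrile is estimated as the gap in the gas phase, plus or minus 0.5 kcal/mol in eight cases of ten; a barrier's own median move, 0.1 kcal/mol, does not exceed a gap's 0.2 kcal/mol; what is counted is what the change of medium does to a pair's gap, not the error of the continuum model.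

For this pair the gap's move is 1.1 kcal/mol: beyond the 0.5 kcal/mol that covers eight cases of ten; the nitro member has the lower barrier in the gas phase and in the conductor-like model of acetonitrile alike: the order holds.

How often such an estimate holds was counted on some computed cases of the class; for further cases it may hold less often.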